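For the step `COc1cc2c(cc1OC)cc(c[n:2]2)NC1CCCCC1.C[CH2:9][Br:7]>>c1c(c(OC)cc2cc(c[n+:2](c21)[CH2:9]C)NC1CCCCC1)OC.[Br-:7]`, what does the transition state look like, and how large is the barrier?

The drawing shows an SN2 attack on an alkyl halide by the ring nitrogen of a pyridine-type heteroarene.

The substrate has two fused six-membered rings. One ring holds the nitrogen N2 and carries the cyclohexylamino group; the other carries two methoxy groups. N2 is bonded to two ring carbons and bears no substituent. C9 is the methylene carbon of the bromoethane, bonded to a methyl group, two hydrogens and Br7. In the products, N2 bears the ethyl group and a formal positive charge, and Br7 is a bromide anion. Two bonds change in this step: N2-C9 forms and C9-Br7 breaks.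

This reading of the drawn structures leaves several questions open. What do the two bonds measure at the saddle point? What angle do the three reacting atoms make there? What bond orders do the two bonds have, and which partner gives up charge?

The two reference lengths come from the outer pictures: the reactant side has C9-Br7 measuring 1.96 Å at the path's reactant end, and the product side has N2-C9 measuring 1.49 Å at the product end of the path. Between these pictures stands the saddle point, with lengths of 1.98 Å for N2-C9 and 2.51 Å for C9-Br7 at the transition state. The optimised structure there has N2-C9-Br7 at 164° at the transition state.

Now the bonding in this same structure. For this question, Wiberg bond orders and charges stem from GFN2-xTB. The calculation shows an N2-C9 bond order of 0.36 at the saddle point and a C9-Br7 bond order of 0.52.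

Which partner gives up charge, and which takes it up? The substrate has given up charge at the transition state, and the bromoethane has taken up charge at the saddle point.

The height of the barrier remains. For the energy, counting starts at the isolated molecules, with gas-phase electronic energy, save where noted. Behind geometries and energies stands a neural network potential, OrbMol v2. The calculation gives this step a 25.0 kcal/mol barrier. The barrier comes from one initial conformer. The potential approximates ωB97M-V with def2-TZVPD.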